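`C[Si](C)(C)[N:7]=[N+:1]=[N-:6].CO/[CH:2]=[CH:3]/C>>CO[C@H:2]1[N:7]([Si](C)(C)C)[N:1]=[N:6][C@@H:3]1C`

`FC(F)(F)c1ccc([N:7]=[N+:1]=[N-:6])cc1.CO/[CH:2]=[CH:3]/C>>CO[C@@H:2]1[N:7](c2ccc(C(F)(F)F)cc2)[N:1]=[N:6][C@H:3]1C`

As drawn, from left to right, either reaction is a 1,3-dipolar cycloaddition of an azide to an alkene.

What stays the same in both: the alkene partner, a three-carbon chain whose double bond is C2-C3, with a methoxy group on C2 and a methyl group on C3. The azide chain is common to both as well: N7, N1 and N6 in a row, with a formal plus on N1 and a formal minus on N6. In both reactions N7-C2 forms and N6-C3 forms, two new bonds, one at each end of the azide chain. C2-C3 drops to a single bond, and N7-N1 drops to a single bond. Nothing leaves either molecule: azide and alkene combine into one product.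

The one thing changed is the group on N7, and N7 is itself a reacting atom, the one that takes the new bond to C2. In the trimethylsilyl member, N7 carries a silicon atom with three methyl groups on it. In the 4-(trifluoromethyl)phenyl member, N7 carries a benzene ring, with a trifluoromethyl group on the ring carbon para to N7.

Each product is a five-membered ring of N7, N1, N6, C3 and C2, with a double bond between N1 and N6. C2 holds the methoxy group, C3 the methyl group, and N7 keeps its group: trimethylsilyl in one product, 4-(trifluoromethyl)phenyl in the other.

One set of geometries, from B3LYP-D3(BJ)/def2-SVP, serves both kinds of energy, and the harmonic frequencies come from there too; the two barriers have the same kind of zero: the separated molecules; the level B3LYP-D3(BJ)/def2-SVP and the gas phase apply to every barrier here; gaps of 1.0 kcal/mol or less are left uncalled; a free energy here means 298.15 K and an ideal gas at 1 atm for every molecule; from two separated molecules a barrier in free energy also counts the free motion that is lost when the two move as one at the saddle point, which the electronic energy leaves out.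

In electronic energy the barrier is 17.0 kcal/mol for the trimethylsilyl member and 11.5 kcal/mol for the 4-(trifluoromethyl)phenyl member, a gap of 5.5 kcal/mol with the 4-(trifluoromethyl)phenyl member as the lower.

The trimethylsilyl member comes to a barrier of 31.1 kcal/mol in free energy, the 4-(trifluoromethyl)phenyl member to one of 24.1 kcal/mol, a gap of 7.0 kcal/mol with the 4-(trifluoromethyl)phenyl member as the lower.

From electronic energy to free energy the trimethylsilyl member's barrier moves by +14.1 kcal/mol and the 4-(trifluoromethyl)phenyl member's by +12.6 kcal/mol: the gap (the 4-(trifluoromethyl)phenyl member's barrier less the trimethylsilyl member's) goes from -5.5 kcal/mol to -7.0 kcal/mol and so moves by 1.5 kcal/mol.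

Over 490 counted pairs, made of 505 reactions of this class, 13.8 kcal/mol is the median size of a barrier's move and 0.5 kcal/mol that of a gap's; eight of ten gaps move by 1.0 kcal/mol or less; the order that is called in electronic energy, in 278 pairs, stands in free energy in 222, is turned round in none and is too close to call in 56; the count takes in this pair too.

Where a further pair of the class comes in, the gap in free energy is usually found within 1.0 kcal/mol of the gap in electronic energy; against a gap's 0.5 kcal/mol, a barrier's own median move is 13.8 kcal/mol: twice as much or more; these numbers leave aside how near the harmonic treatment comes to the truth.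

The gap of this pair moves by 1.5 kcal/mol, which lies beyond the 1.0 kcal/mol that covers eight cases of ten; the 4-(trifluoromethyl)phenyl member has the lower barrier in electronic energy and in free energy alike: the order holds.

How often such an estimate holds was counted on some computed cases of the class; for further cases it may hold less often.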